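What barrier does the step `C[O:9][CH2:1][C:3](C)(N)[CH:6](C)C>>C[O:9][C:3](C)(N)[CH2:1][CH:6](C)C` have in two kinds of calculation, and what does that say for a next step of its class? The steps classed with this one are steps that start from one molecule, taken from two public data sets and computed anew; they share one pattern of bonds with it: a carbon-carbon bond forms, a carbon-oxygen bond forms, a carbon-carbon bond breaks and a carbon-oxygen bond breaks. The sorting looks at the changing bonds and at which of them share an atom, at nothing beyond in the molecule; the members hold up to 10 non-hydrogen atoms. C6-C1 and C3-O9 are the bonds to make, C3-C6 and C1-O9 the bonds to break. The reactant, `C[O:9][CH2:1][C:3](C)(N)[CH:6](C)C`, is an open-chain amine and ether, uncharged as drawn. Its C1 is a methylene carbon, bonded directly to C3 on one side and to O9 on the other. O9 carries a methyl group, and with it forms the methoxy group. C3 bears no hydrogen: its four neighbours are C1, C6, a methyl group and the amino group. C6 is the central carbon of an isopropyl group, with one hydrogen and two methyl groups of its own. O9 and C6 exchange places between the neighbours C1 and C3. At the saddle point the reacting atoms form a ring of four atoms. The product, `C[O:9][C:3](C)(N)[CH2:1][CH:6](C)C`, is an isomer of the reactant: C3 now bears the methoxy group, with oxygen and nitrogen on one carbon, and C1 now bears the isopropyl group. Counted from the minimum at the reactant end of the path: electronic energies, gas phase, geometries from B3LYP-D3(BJ)/def2-SVP throughout. At M06-2X/def2-TZVP this step's barrier is 89.4 kcal/mol, at ωB97M-V/def2-TZVP 88.0 kcal/mol: a move by -1.4 kcal/mol. Eight of ten of the 95 steps of its class computed alike show a move between -2.8 kcal/mol and -0.1 kcal/mol, with a median of -1.0 kcal/mol: this step lies inside that span. Here the allowance outweighs the class's median move, -1.0 kcal/mol; the barrier at ωB97M-V/def2-TZVP of a next step computed alike is estimated by its barrier at M06-2X/def2-TZVP with the class's median added, give or take 1.8 kcal/mol: it held in eight of ten or more of these steps. With nothing added this step's barriers at M06-2X/def2-TZVP and at ωB97M-V/def2-TZVP lie 1.4 kcal/mol apart; with the median added the sum reads 88.4 kcal/mol and misses by 0.4 kcal/mol: within the allowance. This step belongs to the 95 steps counted.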